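`N#C[C:9]([O:2][CH2:1][CH:8]=[CH2:5])=[S:4]`

S4-C5 is to be made and O2-C1 is to be broken in `N#C[C:9]([O:2][CH2:1][CH:8]=[CH2:5])=[S:4]>>N#C[C:9](=[O:2])[S:4][CH2:5][CH:8]=[CH2:1]`.

The step drawn here, read from left to right, is a concerted [3,3] rearrangement of an O-allylic thiono compound to the S-allylic thiolo compound.

What does the reactant carry at the reacting atoms? C9 bears the cyano group, a double bond to S4 and a single bond to O2. O2 bears the methylene carbon C1. C1 is joined to the methine carbon C8, and C8 is double-bonded to the terminal methylene carbon C5.

What happens to the remaining bonds of the ring of reacting atoms? C9-O2 rises to a double bond and S4-C9 drops to a single bond. C1-C8 rises to a double bond and C8-C5 drops to a single bond.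

What is new in the product? S4 now bears the methylene carbon C5, C1 is the terminal methylene carbon, and C9 is a carbonyl carbon.

Barriers from the reactant at its lowest located minimum, in electronic energy, in the gas phase, on geometries optimised at B3LYP-D3(BJ)/def2-SVP.

The barrier of this step: 25.9 kcal/mol at B3LYP-D3(BJ)/def2-SVP; 29.9 kcal/mol at ωB97M-V/def2-TZVP; the move, +4.0 kcal/mol.

That move has a median of +5.1 kcal/mol in its class (201 steps computed alike) and runs from +4.1 kcal/mol to +5.8 kcal/mol in eight of ten: this step lies under the lower end of that span.

For a next step of this class computed alike, add the class's median to its barrier at B3LYP-D3(BJ)/def2-SVP and allow 1.0 kcal/mol either way for the barrier at ωB97M-V/def2-TZVP: in the class itself that held for eight of ten or more of the steps.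

If nothing is added, this step's barrier at B3LYP-D3(BJ)/def2-SVP is 4.0 kcal/mol off the one at ωB97M-V/def2-TZVP; once the median is added the distance is 1.1 kcal/mol (the sum: 31.0 kcal/mol): outside the allowance.

This step belongs to the 201 steps counted.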